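`[CH2:1]=[CH2:2].C[CH:4](O)[CH:3](N)O`

C3 carries an amino group, a hydroxyl group and the hydrogen H3; next to it, C4 carries a hydroxyl group, a methyl group and the hydrogen H4; the other molecule is ethene, whose C1 and C2 bear hydrogens alone: `[CH2:1]=[CH2:2].C[CH:4](O)[CH:3](N)O>>[CH3:1][CH3:2].C/[C:4](O)=[C:3](\N)O`. What changes in this step is this: two carbon-hydrogen bonds form, two carbon-hydrogen bonds break, a carbon-carbon single bond becomes a double bond and a carbon-carbon double bond becomes a single bond; the class of this step holds steps that start from two molecules, taken from a public data set and computed anew, that share one pattern of such changes with it. The sorting looks at the changing bonds and at which of them share an atom, at nothing beyond in the molecules; the members hold up to 10 non-hydrogen atoms. Ethene takes up one hydrogen at each carbon: C1-H3 forms and C2-H4 forms. On the other molecule, C3-H3 breaks and C4-H4 breaks, and these are the one hydrogen on C3 and the one hydrogen on C4. Both hydrogens taken up by ethene sit on carbons bearing a hydroxyl group, and H3 sits on the carbon that also bears nitrogen. C3-C4 rises to a double bond. C2-C1 drops to a single bond. At the saddle point the reacting atoms form a ring of six atoms: C1, C2, H4, C4, C3 and H3. One product is ethane. The other has the new double bond C3-C4, with an amino group and a hydroxyl group on C3 and a methyl group and a hydroxyl group on C4, and the drawing puts the methyl group and the amino group on the same side of it. In this class two molecules meet at the saddle point; level, geometries and harmonic frequencies: B3LYP-D3(BJ)/def2-SVP, gas phase; both barriers count from the separated molecules. To the electronic barrier is added the change in zero-point energy, the energy that a molecule's vibrations keep even at absolute zero. In electronic energy the barrier is 40.6 kcal/mol, with zero-point energy 37.4 kcal/mol: this step's correction comes to -3.2 kcal/mol. -3.3 kcal/mol is the median correction over 74 of the class's steps, and -4.0 kcal/mol to -2.7 kcal/mol holds four in five of them; the step told here lies inside that range. On a further step of the class take 3.3 kcal/mol off the electronic barrier and keep a margin of 0.7 kcal/mol: that held in at least four of five counted steps. What the median correction gives here, 37.3 kcal/mol, misses the computed 37.4 kcal/mol by 0.1 kcal/mol: inside the margin. With the geometries unchanged, a better level, ωB97M-V/def2-TZVP, gives this step an electronic barrier of 52.9 kcal/mol.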